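How far along its path does the saddle point of the step `C[B:6](C)[CH2:2][C:3](c1ccc(Br)cc1)=[O:9]>>C[B:6](C)[O:9][C:3](c1ccc(Br)cc1)=[CH2:2]` lie, how does that go with the reaction energy, and where does this step stand among steps of its own kind?

B6-O9 forms and B6-C2 breaks; C2-C3 rises to a double bond and C3-O9 drops to a single bond. The reactant is `C[B:6](C)[CH2:2][C:3](c1ccc(Br)cc1)=[O:9]`, a ketone whose carbonyl carbon C3 carries a para-bromophenyl group on one side and the methylene carbon C2 on the other. The product is `C[B:6](C)[O:9][C:3](c1ccc(Br)cc1)=[CH2:2]`, in which boron is bonded to oxygen and C3 is bonded to a terminal methylene group. The step drawn here, read from left to right, is a 1,3-shift of boron from carbon to oxygen in an alpha-boryl ketone.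

Now the account of the step, atom by atom. On the left, boron B6 holds three carbons: the two methyl groups and C2. C2 bears two hydrogens and is bonded to B6 and to C3. C3 is double bonded to O9, and O9 has this one partner. On the right, B6 holds the same two methyl groups, and its third bond goes to O9. O9 now has two partners, B6 and C3. C3 is singly bonded to O9 and doubly bonded to C2, and C2 still bears its two hydrogens, now as the end of the molecule.

What do the reacting atoms bear? B6 bears two methyl groups on both sides of the arrow, and these take part in none of the listed bond changes. C3 bears the aryl ring directly, on both sides of the arrow, and the bromine stands on the ring carbon para to that point of attachment. C2 bears hydrogens alone, and O9 bears nothing beyond its bonds to C3 and, on the right, to B6.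

One molecule goes in and one comes out, and the two are isomers with the same atoms in a new connection. Both structures are drawn as neutral, with formal charges on neither side. Four atoms carry the whole change: B6, C2, C3 and O9. The two bonds to watch along the path are the pair at boron, B6-O9 and B6-C2.

Counted from the minimum at the reactant end of the path, the energies are electronic, at B3LYP-D3(BJ)/def2-SVP in the gas phase; how far a bond has come is measured by the share made of its change in Wiberg bond order from end to end of the path. The barrier comes to 8.1 kcal/mol, the reaction energy to -18.0 kcal/mol. At the saddle point B6-O9 measures 1.56 Å (bond order 0.72) and B6-C2 measures 1.90 Å (bond order 0.54). At the saddle point the two forming and breaking bonds have come 52% of their way on the mean; its class, 32 steps computed alike, has a median of 52%, with eight of ten from 50% to 54%: this step lies inside that span. These steps split at their median reaction energy, -14.0 kcal/mol: the more downhill half has its saddle points at a median of 51%, the other half at 52%: within a point of each other: in this class the two halves do not part; this step is of the more downhill half. Three classes, computed alike and ordered by their median reaction energies, each with that median and, behind it, the median of how far the bonds have come at its saddle points: an oxidation of a sulfide or thiophene at sulfur by a peracid, 74 steps: -41.7 kcal/mol, 26%; this step's class, 32 steps: -14.0 kcal/mol, 52%; an uncatalysed transfer of two hydrogens from an alcohol to a carbonyl group, 40 steps: +5.8 kcal/mol, 51%. Eight of ten or more of the steps of this step's class keep within 2 points of its median; allow for as much on a next step of the class. At the more reliable ωB97M-V/def2-TZVP the median reaction energy for the oxidation of a sulfide or thiophene at sulfur by a peracid would be about -52 kcal/mol in place of -41.7 kcal/mol.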